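Which bonds are made and broken in `COC[C:7](=[O:3])[C:5](C)(C)[B:1](OC)OC>>COC[C:7]([O:3][B:1](OC)OC)=[C:5](C)C`, and what can I carry from this step to a further step of its class?

Start with the bonds: B1-O3 forms on the product side, and B1-C5 breaks. As drawn, from left to right, this step is a 1,3-shift of boron from carbon to oxygen in an alpha-boryl ketone.

On the left stands a ketone. Its carbonyl carbon is C7, double-bonded to O3. C7 has two carbon neighbours: C5 and the methylene carbon of a methoxymethyl group. C5 carries two methyl groups and also B1. The boron atom has three neighbours in this molecule: C5 and the oxygen atoms of two methoxy groups.

On the right stands a borate ester of an enol. B1 has three oxygen neighbours here: O3 and the two methoxy oxygens. O3 links B1 to C7. C7-O3 drops to a single bond. C5-C7 rises to a double bond. At one end of that double bond, C5 bears the two methyl groups; at the other, C7 bears O3 and the methoxymethyl group.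

A reaction energy is the difference between the reactant and the product, each at its lowest located minimum; one set of geometries, optimised at B3LYP-D3(BJ)/def2-SVP, serves both levels; the energies are electronic, in the gas phase. This step's reaction energy is -22.0 kcal/mol at M06-2X/def2-TZVP and -18.7 kcal/mol at ωB97M-V/def2-TZVP; that is a shift of +3.3 kcal/mol. Among the 68 steps counted for this class, the shift has a median of +2.8 kcal/mol, eight of ten from +2.5 kcal/mol to +3.6 kcal/mol; among those counted, this step lies inside that span. As to a further step of the class, the class's rule gives that step's reaction energy at ωB97M-V/def2-TZVP as the one at M06-2X/def2-TZVP plus 2.8 kcal/mol; 0.8 kcal/mol is the margin, as far as that span reaches from the median; it is the shift's spread that the margin measures: how near either level comes to the true value is another matter. For this step the rule yields -22.0 kcal/mol plus 2.8 kcal/mol, that is -19.2 kcal/mol; the calculation at ωB97M-V/def2-TZVP has -18.7 kcal/mol; the two values lie 0.5 kcal/mol apart, inside the margin.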